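What the forecaster could see: the structures, the bonds that change, the level, the medium and what was asked. What it could not see: any number from the calculation.

The step as drawn is `C(F)(F)(CO[C@]([NH+:2]1CCCC1)([O-:5])C(=O)N[C@H](CS)C(=O)O)F.[nH:4]1[c:9](=[O:6])cccc1>>OC([C@H](NC([C@@](OCC(F)(F)F)([N:2]1CCCC1)[OH:5])=O)CS)=O.[n:4]1cccc[c:9]1[OH:6]`.

The drawing shows a proton relay via 2-pyridone that turns a zwitterionic tetrahedral adduct into the neutral form.

Reading the left side, the tetrahedral carbon of the substrate carries four groups: O5, N2, a trifluoroethoxy group and an amide carbonyl. O5 bears the negative charge. N2 bears the positive charge and holds H2. In the pyridone, H4 sits on N4, and O6 is drawn double-bonded to C9. On the right side, O5 bears the former H4 and N2 is neutral. O6 bears the former H2 and is drawn single-bonded to C9, and N4 carries no hydrogen. So O5-H4 and H2-O6 form, while N2-H2 and N4-H4 break.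

The forecaster pictured the pyridone as a bifunctional shuttle. The forecaster reasoned that separated charges on atoms bonded to the same carbon would be strongly destabilizing. Removing them should release far more energy than the tautomer change should cost. The forecaster concluded that the step would be strongly downhill and the transition state early. O5 should remain a very strong base despite the trifluoroethoxy group and the amide carbonyl. At the saddle point H4 should sit a little nearer N4 than O5. The forecaster reasoned that the barrier would be mainly the cost of compressing the ring formed by the two partners and of starting charge transfer.

Now the calculation.

Both energies and geometries rest on OrbMol v2 (a neural network potential).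

Counting starts at the reactant-side minimum, in gas-phase electronic energy, where nothing else is named; at the reactant end the molecules form a single complex.

The energy balance of the step is a 0.7 kcal/mol reaction energy, between the two end minima, the products staying together as one complex. At this level and between these minima, the step is slightly uphill, not strongly downhill as forecast. For the climb itself the computation shows a barrier of 5.6 kcal/mol. The blind forecast of 3.0 kcal/mol for the barrier lies 2.6 kcal/mol under the calculated value. The path began from a single initial conformer.

Next, the bonds at the saddle point. The bond orders are Wiberg's, by GFN2-xTB. Around H2 the saddle point shows N2-H2 with a bond order of 0.68 at the transition state and H2-O6 with a bond order of 0.21. The carbonyl group of the pyridone shows O6-C9 with a bond order of 1.38. Around H4 the saddle point shows O5-H4 with a bond order of 0.51 and N4-H4 with a bond order of 0.35.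

The lengths around H2 come next. The reactant side has N2-H2 at 1.05 Å at the path's reactant end, and the saddle point has N2-H2 measuring 1.10 Å in the transition structure. On the O6 side, the saddle point has H2-O6 at 1.45 Å in the transition structure, and the product side has H2-O6 measuring 1.01 Å in the path's last minimum.

Now H4, taking the O5 side. The product side has O5-H4 of length 0.99 Å at the path's end, and the saddle point has O5-H4 measuring 1.14 Å at the transition state. The guess of 1.30 Å for O5-H4 is 0.16 Å longer than the calculated value.

On the N4 side, the reactant side has N4-H4 measuring 1.05 Å in the path's first minimum, and the saddle point has N4-H4 at 1.36 Å in the transition structure. The forecast of 1.22 Å for N4-H4 is 0.14 Å shorter than the calculated value. The potential approximates ωB97M-V/def2-TZVPD. One shift fitted to DFT on steps of this kind lowered the energy of the saddle point by three tenths of a kcal/mol.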